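Notes to self on a blind call for one cycloaddition. What the forecaster could see: the two drawn molecules, the list of bonds that change, and the level and medium asked about. What it could not see: any energy, length or bond order from the calculation.

The drawn reaction is `[CH:5]#[N+:2][O-:9].CCO[C:1]1=[CH:3]C(=O)CCC1>>CCO[C@:1]12CCCC(=O)[C@H:3]1[O:9][N:2]=[CH:5]2`. For naming, partner A is `[CH:5]#[N+:2][O-:9]`, which bears N2, C5 and O9, and partner B is `CCO[C:1]1=[CH:3]C(=O)CCC1`, which bears C1 and C3. Reading only the drawings: C5-C1 forms and O9-C3 forms, which closes a new ring of five atoms made of C1, C3, O9, N2 and C5. That ring shares the C1-C3 edge with the six-membered ring that carries the ketone. C1 keeps its ethoxy group and ends up without any hydrogen; C3 sits next to the carbonyl carbon.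

Now the forecast, retold briefly. The forecaster reasoned that the ethoxy group pushes electron density through the double bond toward the ketone. It thought that attack at the fully substituted C1 should cost something extra. It also argued that the conjugation of the alkene with the ketone would have to be partly given up on the way to the saddle point, and that this should cost energy too. Against that, the forecaster judged the dipole to be small and reactive, so it expected these penalties to be offset in part when it settled on its barrier. On geometry, the forecaster assumed that carbon-carbon bonding in additions of this dipole would run ahead of carbon-oxygen bonding, so it expected C5-C1 to be the shorter of the two contacts. The forecaster pictured both contacts as still long and the alkene as still largely intact, and from that it inferred an early saddle point.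

On to the computed geometry. The optimised saddle point has C5-C1 measuring 2.04 Å at the transition state. On that carbon-carbon contact, the forecast of 2.20 Å for C5-C1 is 0.16 Å longer than the calculated value. The other new contact comes out with O9-C3 measuring 2.33 Å. The forecast of 2.35 Å for O9-C3 is 0.02 Å longer than the calculated value and counts as a hit.

How far along are the bonds? A convention before anything else: the bond orders are of Wiberg's kind, in the IAO basis and the charges are IAO charges, at B3LYP-D3(BJ)/def2-SVP. In these terms, C5-C1 has made 42% of its change in bond order at the transition state, and O9-C3 has made 26% of its change in bond order. On average the two forming bonds stand at 34% of their change in bond order. As to where the saddle point sits on the path, the blind forecast that the transition state would be early holds: the saddle point is early.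

Energies come at the end of these notes, and they need their convention as well: barriers are counted from the complex of the two partners; unless something else is named they are given in electronic energy, in the gas phase, at ωB97M-V/def2-TZVP//B3LYP-D3(BJ)/def2-SVP. One way to take the climb apart is by partner: the 25.9 kcal/mol of electronic energy to distort partner A, the 12.3 kcal/mol of electronic energy to distort partner B and the electronic interaction energy of -17.3 kcal/mol between them add up to the barrier of 20.9 kcal/mol in electronic energy above the separated molecules at B3LYP-D3(BJ)/def2-SVP in the gas phase. Counted from the complex, the calculation finds a barrier of 33.6 kcal/mol in electronic energy above the complex of the two partners at ωB97M-V/def2-TZVP//B3LYP-D3(BJ)/def2-SVP in the gas phase. Regarding the height of the climb, the blind forecast of 14.5 kcal/mol for the barrier in electronic energy above the complex of the two partners at ωB97M-V/def2-TZVP//B3LYP-D3(BJ)/def2-SVP in the gas phase lies 19.1 kcal/mol under the calculated value.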